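`Cc1cc(C(=O)C(F)(F)F)c[n:6][c:3]1[N:1]=[N+:5]=[N-:4]`

Look at the left-hand structure and tell me what sits where. You have a six-membered ring with one ring nitrogen, N6. Right next to N6 stands C3, and C3 carries the azide chain: N1 on the ring carbon, then N5 in the middle with a formal plus charge, then N4 at the end of the chain with a formal minus charge. The other ring neighbour of C3 bears a methyl group. Across the ring from C3 you find a ketone carbonyl that carries a trifluoromethyl group.

Here is the step: `Cc1cc(C(=O)C(F)(F)F)c[n:6][c:3]1[N:1]=[N+:5]=[N-:4]>>Cc1cc(C(=O)C(F)(F)F)c[n:6]2[c:3]1[n:1][n:5][n:4]2`. The step drawn here, read from left to right, is an azide-tetrazole ring closure.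

Which bond has to form? The end of the chain, N4, has to reach the ring nitrogen, and the new bond is N6-N4. Count the atoms of the new ring in the drawn product: C3, N1, N5, N4 and N6, five in all, fused onto the six-membered ring. The methyl group and the ketone stand where they stood.

The saddle point of this step and the minima on both sides were optimised at B3LYP-D3(BJ)/def2-SVP in gas phase. Every other level here is a single point on those geometries. So what is open? How much of the barrier hangs on the dispersion term? What does B3LYP-D3(BJ)/def2-TZVP do to it? What does ωB97X-D/6-311+G(d,p) do, with another functional and another basis set in one move? And how high is the barrier at each level?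

A word on the energies before you see any: energies are given in electronic energy at B3LYP-D3(BJ)/def2-SVP in the gas phase and a barrier is counted from the reactant at its lowest located minimum, unless something else is named.

Start with the shifts, and keep your eye on the size of each. Take away the dispersion term and keep the basis set: at B3LYP-D3(BJ)/def2-SVP, in electronic energy, the D3(BJ) dispersion term moves the barrier, counted from the reactant at its lowest located minimum, by 0.6 kcal/mol: the two values count as about the same. Now the basis set alone: from B3LYP-D3(BJ)/def2-SVP to B3LYP-D3(BJ)/def2-TZVP//B3LYP-D3(BJ)/def2-SVP the barrier, counted from the reactant at its lowest located minimum, moves by 0.1 kcal/mol: the two values count as about the same; both barriers are in electronic energy in the gas phase. Now the other functional with its own basis set: from B3LYP-D3(BJ)/def2-SVP to ωB97X-D/6-311+G(d,p)//B3LYP-D3(BJ)/def2-SVP the barrier, counted from the reactant at its lowest located minimum, moves by 0.6 kcal/mol: the two values count as about the same; both barriers are in electronic energy in the gas phase.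

How high is the barrier itself? Keep the same order, starting from the level of the geometries. The calculation puts the step at a barrier of 20.3 kcal/mol at B3LYP-D3(BJ)/def2-SVP in the gas phase, in electronic energy, above the reactant at its lowest located minimum. Take the dispersion term away and you read a barrier of 20.9 kcal/mol at B3LYP/def2-SVP//B3LYP-D3(BJ)/def2-SVP in the gas phase, in electronic energy, above the reactant at its lowest located minimum. For the second basis set you have a barrier of 20.2 kcal/mol at B3LYP-D3(BJ)/def2-TZVP//B3LYP-D3(BJ)/def2-SVP in the gas phase, in electronic energy, above the reactant at its lowest located minimum. The remaining level gives a barrier of 20.9 kcal/mol at ωB97X-D/6-311+G(d,p)//B3LYP-D3(BJ)/def2-SVP in the gas phase, in electronic energy, above the reactant at its lowest located minimum.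

Now the other end of the path. How does the product stand against the reactant? You get four values again, in the same order, so read each sign with care. First comes a reaction energy of 2.3 kcal/mol at B3LYP-D3(BJ)/def2-SVP in the gas phase, in electronic energy, between the reactant and the product, each at its lowest located minimum. Take the dispersion term away and you read a reaction energy of 2.8 kcal/mol at B3LYP/def2-SVP//B3LYP-D3(BJ)/def2-SVP in the gas phase, in electronic energy, between the reactant and the product, each at its lowest located minimum. For the second basis set you have a reaction energy of 2.1 kcal/mol at B3LYP-D3(BJ)/def2-TZVP//B3LYP-D3(BJ)/def2-SVP in the gas phase, in electronic energy, between the reactant and the product, each at its lowest located minimum. The remaining level gives a reaction energy of -2.3 kcal/mol at ωB97X-D/6-311+G(d,p)//B3LYP-D3(BJ)/def2-SVP in the gas phase, in electronic energy, between the reactant and the product, each at its lowest located minimum.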